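`C=CC[N+:8](=[CH2:6])[O-:2].N#CC[CH:9]=[CH2:5]>>C=CC[N:8]1[CH2:6][CH2:5][C@H:9](CC#N)[O:2]1`

`CC[N+:8](=[CH2:6])[O-:2].N#CC[CH:9]=[CH2:5]>>CC[N:8]1[CH2:6][CH2:5][C@@H:9](CC#N)[O:2]1`

Read from left to right, both reactions drawn here are of one class: each is a 1,3-dipolar cycloaddition of a nitrone to an alkene.

Both reactions share the alkene `[CH2:5]=[CH:9]CC#N`, in which the terminal methylene carbon C5 is double-bonded to C9, and C9 carries a cyanomethyl group. Both also share the nitrone core: a methylene carbon C6 double-bonded to N8, which bears a formal positive charge, and O2 on N8 with a formal negative charge. Two bonds form in each reaction, C6-C5 and O2-C9. C6-N8 drops to a single bond, C5-C9 drops to a single bond, and no bond is drawn as broken. The one group that is changed stands on N8: in the allyl member the nitrone is `C=CC[N+:8](=[CH2:6])[O-:2]`, with an allyl group there, and in the ethyl member it is `[CH2:6]=[N+:8]([O-:2])CC`, with an ethyl group there. N8 forms no new bond of its own, and it is directly attached to C6 and O2, the two nitrone atoms that do. The products are isoxazolidines, rings of five atoms running N8, C6, C5, C9, O2, with the cyanomethyl group on C9 and the changed group on N8: `C=CCN1CC[C@H](CC#N)O1` for the allyl member and `CCN1CC[C@@H](CC#N)O1` for the ethyl member. The carbon-carbon double bond of the allyl group is drawn intact in the allyl member's product.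

At 1.0 kcal/mol or less a gap counts as too close to call; no structure is optimised anew in the solvent model: the geometries are the gas-phase ones; a barrier means, for both members, the height above the separated molecules; the barriers are told in electronic energy, all of them at B3LYP-D3(BJ)/def2-SVP. The members are compared by their endo transition states, and the exo ones are left out.

The allyl member's barrier stands at 3.8 kcal/mol and the ethyl member's at 5.7 kcal/mol in the gas phase; between the two lies a gap of 1.9 kcal/mol, the allyl member being the lower.

In a conductor-like polarizable continuum model of acetonitrile, the allyl member has a barrier of 8.7 kcal/mol and the ethyl member one of 10.2 kcal/mol; the gap is 1.5 kcal/mol, and the lower barrier is the allyl member's.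

The barriers move by +4.9 kcal/mol for the allyl member and by +4.5 kcal/mol for the ethyl member between the gas phase and the conductor-like model of acetonitrile: the gap (the ethyl member's barrier less the allyl member's) goes from +1.9 kcal/mol to +1.5 kcal/mol and so moves by 0.4 kcal/mol.

For the 161 pairs counted in this class, which 208 reactions make up, the sizes of the moves have these medians: 2.9 kcal/mol for a barrier, 0.4 kcal/mol for a gap; for eight of ten gaps the move is 1.0 kcal/mol or less; the order that is called in the gas phase, in 97 pairs, stands in the conductor-like model of acetonitrile in 78, is turned round in 2 and is too close to call in 17; the count holds this pair too.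

If a further pair of this class is in question, what the gap is in the gas phase serves as the estimate in the conductor-like model of acetonitrile, and 1.0 kcal/mol is what eight of ten keep within; the barriers themselves move at least twice as far: 2.9 kcal/mol in the median against 0.4 kcal/mol; what is counted is how the change of medium carries through a pair, not the error of the continuum model.

Here the gap moves by 0.4 kcal/mol and so lies within the 1.0 kcal/mol that eight of ten keep; the order of the two holds, with the allyl member the lower in the gas phase as in the conductor-like model of acetonitrile.

How often such an estimate holds was counted on some computed cases of the class; for further cases it may hold less often.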